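For the reaction `C[C@@:8]1(c2ccc(C(F)(F)F)cc2)[CH:9]=[CH:5][CH2:6][S:7]1(=O)=O>>C/[C:8](c1ccc(C(F)(F)F)cc1)=[CH:9]/[CH:5]=[CH2:6].O=[S:7]=O`, which bonds change, and how high is the barrier of the step?

Start at C8, the carbon that bears no hydrogen in the reactant. It carries a methyl group, an aryl ring with a trifluoromethyl group para to the point of attachment, the sulfur S7 and the alkene carbon C9. As drawn, C8 is a stereocentre. C9 bears one hydrogen and is joined by a double bond to C5, which also bears one hydrogen. C5 is joined to the methylene carbon C6, and C6 is bonded to S7. S7 carries two oxygens, each drawn with a double bond, and it links C6 to C8. So the ring of the reactant has five atoms: C8, C9, C5, C6 and S7.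

Now set the two sides of the reaction next to each other. The products are an open chain of four carbons and sulfur dioxide. S7 keeps both its oxygens and has no bond to any carbon. So C8-S7 breaks and C6-S7 breaks. Two bonds break, and no new connection between atoms appears in the drawing. The four carbons stay linked in the same sequence, C8, C9, C5, C6, while their bonding is rewritten. C8-C9 rises to a double bond. C5-C6 rises to a double bond. C9-C5 drops to a single bond. The one double bond inside the carbon chain has become two double bonds at its ends. C6 finishes as a terminal methylene, and C8 finishes as the other end of the diene, still carrying its methyl group and its aryl ring. C8 now has a double bond, so its stereocentre is gone. No formal charge stands on either side of the reaction. What remains is the height of the saddle point between the two sides.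

Each number in a solvent rests on single points at the gas-phase geometries, in electronic energy at B3LYP-D3(BJ)/def2-SVP, and is set against the gas phase; the barrier is counted from the minimum at the reactant end of the path; up to 0.5 kcal/mol counts as about the same. For the extrusion of sulfur dioxide from the reactant, the calculation finds a barrier of 17.8 kcal/mol in the gas phase. Acetonitrile raises the barrier by 1.2 kcal/mol in the conductor-like model and raises it by 1.2 kcal/mol in SMD. Toluene raises the barrier by 0.7 kcal/mol in the conductor-like model and raises it by 0.5 kcal/mol in SMD: the second counts as about the same as in the gas phase. Acetonitrile and toluene leave the barrier about where the other does, 0.5 kcal/mol apart, both in the conductor-like model. By charge is meant the IAO charge. The labelled atoms are the ring atoms of the reactant as drawn, C8, C9, C5, C6 and S7, and at them C8-S7 and C6-S7 break, C8-C9 and C5-C6 rise to double bonds, and C9-C5 drops to a single bond. At the transition state the labelled atoms bear 0.59 e less charge, signs aside, than at the reactant end of the path. Take 100 steps computed alike whose labelled atoms bear over 0.10 e less charge, signs aside, at the transition state: acetonitrile in the conductor-like model lowers the barrier in 31 of them, leaves it about the same in 36 and raises it in 33; this step is among the 33 with the higher barrier; in SMD acetonitrile raises this step's barrier. B3LYP-D3(BJ)/def2-SVP puts this step's gas-phase barrier too low: on the same geometries ωB97M-V/def2-TZVP gives 31.8 kcal/mol.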